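Which bonds have to be broken and made on the way across `C[n:7]1[n:3][n:4][c:5](-c2ccc(-c3ccco3)o2)[n:9]1>>C[N-:7][N+:9]#[C:5]c1ccc(-c2ccco2)o1.[N:3]#[N:4]`?

C5-N4 and N7-N3 are the two bonds that break. The step drawn here, read from left to right, is a loss of dinitrogen from a 2-substituted tetrazole to a nitrile imine.

Let us take the left side slowly. The reactant, `C[n:7]1[n:3][n:4][c:5](-c2ccc(-c3ccco3)o2)[n:9]1`, has a five-membered ring of four nitrogen atoms and one carbon atom, running N7, N3, N4, C5, N9 and back to N7. N7 is the ring atom that carries the methyl group. C5 carries a furan ring, joined through the carbon next to that furan's oxygen. The other carbon next to the same oxygen bears a second furan ring, again attached through a carbon next to its oxygen. N3, N4 and N9 carry no substituent and no hydrogen.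

Now the right side, which has two molecules. The smaller one, `[N:3]#[N:4]`, is dinitrogen, built from N3 and N4, with N3-N4 as a triple bond. The other product, `C[N-:7][N+:9]#[C:5]c1ccc(-c2ccco2)o1`, is an open chain that holds N7, N9 and C5. No pair of atoms is bonded here that was unbonded in the ring; the new feature at C5-N9 is its drawing as a triple bond. N7 still has its methyl group, and it is drawn with a formal negative charge and bonded to N9. N9 is drawn with a formal positive charge and is bonded to both N7 and C5. C5 keeps the two linked furan rings as its other partner.

The energies are electronic, in the gas phase; a reaction energy is the difference between the separate, relaxed molecules of the two sides; only the level of the energy changes: the geometries are those of B3LYP-D3(BJ)/def2-SVP. This step's reaction energy is 20.4 kcal/mol at B3LYP/def2-SVP and 23.9 kcal/mol at B3LYP-D3(BJ)/def2-SVP, a shift of +3.5 kcal/mol. Over 274 counted steps of this class, the median shift is +3.6 kcal/mol, with eight of ten between +2.9 kcal/mol and +4.3 kcal/mol; this step is among those counted and lies inside that span. As to a further step of the class, add 3.6 kcal/mol to its reaction energy at B3LYP/def2-SVP to estimate the one at B3LYP-D3(BJ)/def2-SVP, with a margin of 0.7 kcal/mol (how far the span above reaches from its median); such a margin covers the move from one level to the other and says nothing of the error left at the second. Worked on this step, 20.4 kcal/mol plus 3.6 kcal/mol makes 24.0 kcal/mol; the value computed at B3LYP-D3(BJ)/def2-SVP is 23.9 kcal/mol; 0.1 kcal/mol apart, inside the margin.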